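`c1csc(-c2cn3c[c:2]([Br:1])sc3n2)c1.[Cu:4]<-1(<-[n]2c(cc(C(C)(C)C)cc2)-c2cc(C(C)(C)C)cc[n]21)[N:3]1C(CCC1)=O`

The bipyridine chelate with its tert-butyl groups, the pyrrolidinone ring held through N3, and the thienyl group on the fused bicycle all appear on both sides of the step, and from there we can take your question: what does this step cost in energy? Here is the step, with the bromoimidazothiazole and the copper amide complex on the left: `c1csc(-c2cn3c[c:2]([Br:1])sc3n2)c1.[Cu:4]<-1(<-[n]2c(cc(C(C)(C)C)cc2)-c2cc(C(C)(C)C)cc[n]21)[N:3]1C(CCC1)=O>>[Cu:4]<-1([N:3]2CCCC2=O)(<-[n]2c(cc(cc2)C(C)(C)C)-c2cc(C(C)(C)C)cc[n]12)([c:2]1sc2nc(cn2c1)-c1cccs1)[Br:1]`. The drawing shows an oxidative addition of an aryl halide to a neutral copper complex. As drawn, Cu4-C2 and Cu4-Br1 form while C2-Br1 breaks. Both energies and geometries come from the neural network potential OrbMol v2. The ligands of Cu4 at the start include di-tert-butylbipyridine and a deprotonated pyrrolidinone. The bromine sits on C2, a carbon of the thiazole ring bonded to the ring sulfur, and the thienyl group sits on the imidazole ring. The two drawn molecules make up one complex at the start. At the start the aryl halide lies beside the complex and is not bound to Cu4, so the barrier holds its whole approach. The complex was treated as a singlet at all three points.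

The forecaster had the structures, the type of step, the method and a remark on the start, but no number. The forecaster read Cu4, held by the chelate and the amide nitrogen N3, as electron-rich for copper, and it reasoned that the strong amide donor and the tert-butyl groups would help the metal attack the C2-Br1 antibonding orbital. It still judged the step costly, for copper holds its filled-shell electrons tightly and the carbonyl draws some charge away from N3. On the aryl halide, it reasoned that the ring sulfur beside C2 polarised the bond and helped the new metal-carbon bond, while the electron-rich fused rings kept the antibonding orbital high and promised no especially easy addition. It also expected that counting from a bound encounter minimum, with nothing in the gas phase to ease charge separation at the saddle, would add to the apparent barrier. For the end, it judged a crowded metal species whose new bonds only partly repaid the broken one, and it expected an uphill step. From that uphill step it reasoned that the saddle would come late, with Cu4-C2 already near its final length and C2-Br1 stretched well past its normal value.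

Now the calculation itself. OrbMol v2 was fitted to ωB97M-V/def2-TZVPD; a small network taught at this level on similar steps corrected the electronic energies. Here is the cost you asked about. Gas-phase electronic energy is meant, counted from the starting minimum, where nothing else is named. This step carries a 37.8 kcal/mol barrier in electronic energy. A single arrangement and conformer of the partners was followed, and a lower one is not ruled out. The guess for the barrier in electronic energy, 27.0 kcal/mol, was 10.8 kcal/mol too low. The step ends 26.7 kcal/mol above its start in electronic energy. The guess for the end minus the start in electronic energy, 12.0 kcal/mol, lay 14.7 kcal/mol too low. The end minimum then sits behind a barrier of 11.1 kcal/mol in electronic energy for the way back. The same step has a free energy barrier of 36.6 kcal/mol at 298 K and one atmosphere (low modes after Grimme). The correction enters the electronic energy only, and the thermal terms are the potential's own. In free energy at 298 K the end lies at 24.6 kcal/mol against the start.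

Now look at the atoms around Cu4 as the bromine moves across. At the saddle point Cu4-N3 is 1.98 Å, after the step 1.88 Å. The angle C2-Cu4-Br1 is 60° in the transition state and 89° after the step. Cu4-Br1 moves from 2.41 Å at the saddle point to 2.31 Å after the step. C2-Br1 runs from 1.87 Å before the step to 2.23 Å in the transition state and to 2.95 Å after the step. For C2-Br1 in the transition state the guess came to 2.15 Å, 0.08 Å too short. At the transition state Cu4-C2 is 2.01 Å, after the step 1.88 Å. The forecast of 2.00 Å for Cu4-C2 in the transition structure came out 0.01 Å too short. One nitrogen of the chelating ligand is held only loosely by copper once this step has ended.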